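`C=CC[N+:6](=[CH2:9])[O-:8].NC(=O)[CH:7]=[CH2:1]`

Let us draw the ring in which the bonds change: C9, N6, O8, C1 and C7, five atoms. Three of them come from `C=CC[N+:6](=[CH2:9])[O-:8]`, where N6 carries the formal positive charge, O8 the negative one, and C9 is the methylene end. The other two come from `NC(=O)[CH:7]=[CH2:1]`, where C7 bears the amide group and C1 is the terminal methylene carbon. Two bonds form, C9-C7 and O8-C1. In the same step C9-N6 drops to a single bond and C7-C1 drops to a single bond. What we get is `C=CC[N:6]1[CH2:9][C@H:7](C(N)=O)[CH2:1][O:8]1`, with the amide group on the ring carbon next to C9. The allyl group on N6 is a spectator. The saddle point we are talking about is the endo one, with the acrylamide s-cis.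

Now our questions. How high is the barrier? And from where do we count it, given that two molecules have to meet before anything happens? And what does the number become when the same geometries are given to other levels of theory?

We fix a convention before we write any energy on the board: what follows is electronic energy at ωB97M-V/def2-TZVP on geometries from B3LYP-D3(BJ)/def2-SVP in the gas phase wherever nothing else is named, with each barrier counted from the separated molecules. With that zero the calculation gives a barrier of 4.5 kcal/mol in electronic energy above the separated molecules at ωB97M-V/def2-TZVP//B3LYP-D3(BJ)/def2-SVP in the gas phase.

That is one starting point, and there is a second one to write down. For the same saddle point we then have a barrier of 12.3 kcal/mol in electronic energy above the complex of the two partners at ωB97M-V/def2-TZVP//B3LYP-D3(BJ)/def2-SVP in the gas phase. Both numbers stay on the board, each with its zero beside it.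

How far apart do the two zeros lie? Here, counted from the complex of the two partners the barrier in electronic energy at B3LYP-D3(BJ)/def2-SVP in the gas phase is 11.3 kcal/mol higher than counted from the separated molecules. One caution: in a basis of this size each partner borrows the other's basis functions once the two are close, which lowers the complex and the transition state by a few kcal/mol against the separated molecules (basis-set superposition).

Next we keep the starting point and change the level. We leave every atom where it is and evaluate the energy again: with the saddle point and the minima on both sides kept as optimised at B3LYP-D3(BJ)/def2-SVP, the barrier in electronic energy above the separated molecules in the gas phase comes to -1.1 kcal/mol at B3LYP-D3(BJ)/def2-SVP, 2.6 kcal/mol at M06-2X/6-311+G(d,p), 4.6 kcal/mol at M06-2X/def2-TZVP, 6.7 kcal/mol at ωB97X-D/def2-TZVP and 4.5 kcal/mol at ωB97M-V/def2-TZVP. Now we go along that row and ask for each shift in turn. To begin, set against B3LYP-D3(BJ)/def2-SVP, M06-2X/6-311+G(d,p)//B3LYP-D3(BJ)/def2-SVP raises the barrier, counted from the separated molecules, by 3.7 kcal/mol, both in electronic energy in the gas phase. Moving along, set against B3LYP-D3(BJ)/def2-SVP, M06-2X/def2-TZVP//B3LYP-D3(BJ)/def2-SVP raises the barrier, counted from the separated molecules, by 5.7 kcal/mol, both in electronic energy in the gas phase. And then, set against B3LYP-D3(BJ)/def2-SVP, ωB97X-D/def2-TZVP//B3LYP-D3(BJ)/def2-SVP raises the barrier, counted from the separated molecules, by 7.8 kcal/mol, both in electronic energy in the gas phase.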